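When the group on a reacting carbon of a cyclopentadiene is exchanged, which quantity moves along with the barrier to adding an aldehyde across the diene?

What do the four members share? All of them run the same kind of reaction, and the chloro member can stand for the rest: `Cl[C:7]1=[CH:1][CH:2]=[CH:8]C1.c1coc([CH:6]=[O:4])n1>>Cl[C@@:7]12C[C@@H:8]([CH:2]=[CH:1]1)[O:4][C@H:6]2c1ncco1`. Two molecules meet here, the substituted diene `Cl[C:7]1=[CH:1][CH:2]=[CH:8]C1` and the aldehyde `[O:4]=[CH:6]c1ncco1`, whose carbonyl carbon C6 hangs on a five-membered ring holding one oxygen and one nitrogen. Two bonds form. C7-C6 joins the ring carbon C7 to the carbonyl carbon, and C8-O4 joins the ring carbon C8, at the opposite end of the diene, to the carbonyl oxygen. The reacting atoms C7, C1, C2, C8, O4 and C6 make a ring of six atoms. Around that ring the drawn bonds shift as well: C7-C1 drops to a single bond, C2-C8 drops to a single bond, C1-C2 rises to a double bond, and C6-O4 drops to a single bond. The methylene carbon of the diene takes no part in this ring and ends up as a one-atom bridge between C7 and C8, as the product `Cl[C@]12C=C[C@H](C1)O[C@H]2c1ncco1` shows.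

Where does the difference sit? The aldehyde is the same throughout, and only the diene changes. Next to the chloro diene stand the ethyl diene `CC[C:7]1=[CH:1][CH:2]=[CH:8]C1`, the methoxycarbonyl diene `COC(=O)[C:7]1=[CH:1][CH:2]=[CH:8]C1` and the methoxy diene `CO[C:7]1=[CH:1][CH:2]=[CH:8]C1`. In each, the varied group is bonded directly to C7, the carbon that takes up C6, and C8 at the opposite end of the diene carries a hydrogen in all four. The group stands on a reacting atom, and in every product C7 becomes a bridgehead that holds it. As drawn, the members fall into three sets by the atom that ties the group to C7: carbon in the ethyl and methoxycarbonyl members, oxygen in the methoxy member, chlorine in the chloro member. The methoxycarbonyl member alone brings a carbonyl group of its own, next to the diene.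

How high is the climb for each? Energies are given in electronic energy at ωB97M-V/def2-TZVP//B3LYP-D3(BJ)/def2-SVP in the gas phase and a barrier is counted from the separated molecules, unless something else is named. In the calculation, in rising order of the barrier in electronic energy above the separated molecules at ωB97M-V/def2-TZVP//B3LYP-D3(BJ)/def2-SVP in the gas phase: the ethyl member, 15.4 kcal/mol; the methoxycarbonyl member, 16.9 kcal/mol, and the chloro member, 17.4 kcal/mol, about the same; the methoxy member, 18.5 kcal/mol. The spread of those values comes out as a range of 3.1 kcal/mol between the lowest and the highest value of the barrier in electronic energy above the separated molecules at ωB97M-V/def2-TZVP//B3LYP-D3(BJ)/def2-SVP in the gas phase in the series.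

The first quantity to test is the energy of the whole reaction, from the two separate molecules to the bicyclic product. Computed for the four members, in rising order of the reaction energy in electronic energy between the separate, relaxed molecules of the two sides at ωB97M-V/def2-TZVP//B3LYP-D3(BJ)/def2-SVP in the gas phase: the ethyl member, -13.4 kcal/mol, and the chloro member, -12.4 kcal/mol, about the same; the methoxycarbonyl member, -9.6 kcal/mol; the methoxy member, -8.0 kcal/mol. Does the reaction energy go along with the barrier here? Among the four members, in every pair that differs in both, the lower barrier in electronic energy above the separated molecules at ωB97M-V/def2-TZVP//B3LYP-D3(BJ)/def2-SVP in the gas phase goes with the lower reaction energy between the separate, relaxed molecules of the two sides; in one further pair the barrier differs though the reaction energy does not. The next place to look is the saddle point itself, at the two atom pairs that are closing.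

C8-O4 is the pair at the opposite end of the diene from the varied group. In the optimised structures, in rising order of the length of C8-O4 at the transition state: the methoxycarbonyl member, 1.83 Å, and the methoxy member, 1.85 Å, about the same; the chloro member, 1.93 Å, and the ethyl member, 1.95 Å, about the same. Does the C8-O4 distance at the transition state go along with the barrier? Among the four members, in every pair that differs in both, the lower barrier in electronic energy above the separated molecules at ωB97M-V/def2-TZVP//B3LYP-D3(BJ)/def2-SVP in the gas phase goes with the longer C8-O4 distance at the transition state; in two further pairs the barrier differs though that distance does not. C7-C6 is the pair on the carbon that carries the varied group, and its distance comes next. The optimised structures have C7-C6 measuring 2.05 Å at the transition state of the chloro member and C7-C6 measuring 2.03 Å at the transition state of the ethyl member. For the two remaining members they have C7-C6 measuring 2.13 Å at the transition state of the methoxycarbonyl member and C7-C6 measuring 2.08 Å at the transition state of the methoxy member.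

How far have the forming bonds come at that point, and how evenly do they change? The bond orders are of Wiberg's kind, in the IAO basis, at B3LYP-D3(BJ)/def2-SVP. The transition state is central in all four members. Within the chloro member, on average the two forming bonds stand at 48% of their change in bond order at the transition state of the chloro member, and C7-C6 and C8-O4 are about equally far along at the transition state of the chloro member. With the ethyl diene, on average the two forming bonds stand at 48% of their change in bond order at the transition state of the ethyl member. The methoxycarbonyl and methoxy dienes have their own values: on average the two forming bonds stand at 50% of their change in bond order at the transition state of the methoxycarbonyl member, and on average the two forming bonds stand at 51% of their change in bond order at the transition state of the methoxy member. A further number describes how evenly the bonds change. The calculation has a synchronicity of 0.98 at the transition state of the chloro member and a synchronicity of 0.95 at the transition state of the ethyl member. Beside these stand a synchronicity of 0.91 at the transition state of the methoxycarbonyl member and a synchronicity of 0.93 at the transition state of the methoxy member.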